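A: Take `C/[C:9](=[CH:5]/[C:6](C(F)(F)F)=[O:1])[O:8][Si:7](C)(C)C>>C[C:9](/[CH:5]=[C:6](/C(F)(F)F)[O:1][Si:7](C)(C)C)=[O:8]`. O1-Si7 has to form and O8-Si7 has to break, and Si7 keeps its three methyl groups throughout.

B: That leaves the chain between the two oxygens. What happens along O1, C6, C5, C9 and O8?

A: C6-C5 rises to a double bond and C9-O8 rises to a double bond. O1-C6 drops to a single bond and C5-C9 drops to a single bond. The trifluoromethyl group stays on C6, the methyl group stays on C9, and C5 keeps its one hydrogen.

B: How do you class the step?

A: As drawn, from left to right, this step is a 1,5-shift of a silyl group between the two oxygens of a silyl enol ether of a 1,3-dicarbonyl compound.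

B: Where was the geometry found?

A: The saddle point and the minima on both sides were optimised at B3LYP-D3(BJ)/def2-SVP. Every other level here is a single point on those geometries.

B: Then three things are open. How high is the barrier at each level? How far does each level stand from the geometry's own level? And what does the reaction energy come to?

A: Take the shifts before the barriers. The level is B3LYP-D3(BJ)/def2-SVP in the gas phase and the energies are given in electronic energy, unless something else is named; a barrier is counted from the reactant at its lowest located minimum.

B: What does M06-2X/6-31G(d) do to the barrier?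

A: Set against B3LYP-D3(BJ)/def2-SVP, M06-2X/6-31G(d)//B3LYP-D3(BJ)/def2-SVP moves the barrier, counted from the reactant at its lowest located minimum, by 0.1 kcal/mol, which counts as about the same, both in electronic energy in the gas phase.

B: Now the next functional, at ωB97X-D/6-311+G(d,p).

A: Set against B3LYP-D3(BJ)/def2-SVP, ωB97X-D/6-311+G(d,p)//B3LYP-D3(BJ)/def2-SVP raises the barrier, counted from the reactant at its lowest located minimum, by 2.3 kcal/mol, both in electronic energy in the gas phase.

B: The same functional with another basis set, ωB97X-D/def2-SVP?

A: Set against B3LYP-D3(BJ)/def2-SVP, ωB97X-D/def2-SVP//B3LYP-D3(BJ)/def2-SVP moves the barrier, counted from the reactant at its lowest located minimum, by 0.5 kcal/mol, which counts as about the same, both in electronic energy in the gas phase.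

B: And the last one, ωB97X-D/def2-TZVP?

A: Set against B3LYP-D3(BJ)/def2-SVP, ωB97X-D/def2-TZVP//B3LYP-D3(BJ)/def2-SVP raises the barrier, counted from the reactant at its lowest located minimum, by 2.2 kcal/mol, both in electronic energy in the gas phase.

B: Now the barriers themselves, starting from the geometry's own level and then in that order. How high are they?

A: With the saddle point and the minima on both sides kept as optimised at B3LYP-D3(BJ)/def2-SVP, the barrier in electronic energy above the reactant at its lowest located minimum in the gas phase comes to 11.5 kcal/mol at B3LYP-D3(BJ)/def2-SVP, 11.4 kcal/mol at M06-2X/6-31G(d), 13.8 kcal/mol at ωB97X-D/6-311+G(d,p), 12.0 kcal/mol at ωB97X-D/def2-SVP and 13.7 kcal/mol at ωB97X-D/def2-TZVP.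

B: What does the reaction energy come to at the geometry's own level?

A: The calculation finds a -1.5 kcal/mol reaction energy in electronic energy between the separate, relaxed molecules of the two sides at B3LYP-D3(BJ)/def2-SVP in the gas phase.

B: And at the other levels, in the same order?

A: Next come a -2.6 kcal/mol reaction energy in electronic energy between the separate, relaxed molecules of the two sides at M06-2X/6-31G(d)//B3LYP-D3(BJ)/def2-SVP in the gas phase and a -1.1 kcal/mol reaction energy in electronic energy between the separate, relaxed molecules of the two sides at ωB97X-D/6-311+G(d,p)//B3LYP-D3(BJ)/def2-SVP in the gas phase. The remaining two are a -1.8 kcal/mol reaction energy in electronic energy between the separate, relaxed molecules of the two sides at ωB97X-D/def2-SVP//B3LYP-D3(BJ)/def2-SVP in the gas phase and a -1.2 kcal/mol reaction energy in electronic energy between the separate, relaxed molecules of the two sides at ωB97X-D/def2-TZVP//B3LYP-D3(BJ)/def2-SVP in the gas phase.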